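`CN(C)C(=O)[C@@:9](C)([CH3:8])[Se@@:1](C)=[O:7]`

C9 carries the dimethylamide group, a methyl group, a second methyl carbon, C8, and the selenium atom Se1. Se1 in turn holds its own methyl group and the oxygen O7. The hydrogen H8 sits on C8, one carbon along from the carbon that holds the selenium. As drawn, the step is `CN(C)C(=O)[C@@:9](C)([CH3:8])[Se@@:1](C)=[O:7]>>CN(C)C(=O)[C:9](C)=[CH2:8].C[Se:1][OH:7]`. As drawn, from left to right, this step is a selenoxide syn elimination. The drawing asks for these changes: H8-C8 breaks, C9-Se1 breaks, H8-O7 forms and C8-C9 rises to a double bond.

From these structures the forecaster reasoned that the selenium would leave a tertiary centre and that C9 turning planar would make the climb easier. It reasoned that the conjugating amide should ease the climb as well. The forecaster judged that the selenium-oxygen bond would cost energy on weakening to a single bond. The forecaster expected the conjugated product to pay some of that back, and it expected the whole step to end downhill.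

How high is the climb, then? To answer that in figures, what follows is electronic energy at ωB97M-V/def2-TZVP on geometries from B3LYP-D3(BJ)/def2-SVP in the gas phase wherever nothing else is named, with each barrier counted from the reactant at its lowest located minimum. For this saddle point the calculation comes to a barrier of 27.4 kcal/mol in electronic energy above the reactant at its lowest located minimum at ωB97M-V/def2-TZVP//B3LYP-D3(BJ)/def2-SVP in the gas phase. The blind forecast of 20.0 kcal/mol for the barrier in electronic energy above the reactant at its lowest located minimum at ωB97M-V/def2-TZVP//B3LYP-D3(BJ)/def2-SVP in the gas phase lies 7.4 kcal/mol under the calculated value.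

Next question: from which point is the count made? Taking the other starting point, the path shows a barrier of 21.7 kcal/mol in electronic energy above the minimum at the reactant end of the path at ωB97M-V/def2-TZVP//B3LYP-D3(BJ)/def2-SVP in the gas phase.

What about the method, with the geometries left alone? With the saddle point and the minima on both sides kept as optimised at B3LYP-D3(BJ)/def2-SVP, the barrier in electronic energy above the reactant at its lowest located minimum in the gas phase comes to 20.0 kcal/mol at B3LYP-D3(BJ)/def2-SVP, 21.6 kcal/mol at B3LYP/6-31G(d), 22.6 kcal/mol at B3LYP-D3(BJ)/6-31G(d), 23.6 kcal/mol at PBE0-D3(BJ)/def2-TZVP and 27.4 kcal/mol at ωB97M-V/def2-TZVP. Each alternative can also be read against the method that made the geometries. In electronic energy in the gas phase, the change from B3LYP-D3(BJ)/def2-SVP to B3LYP/6-31G(d)//B3LYP-D3(BJ)/def2-SVP raises the barrier, counted from the reactant at its lowest located minimum, by 1.6 kcal/mol. Next, in electronic energy in the gas phase, the change from B3LYP-D3(BJ)/def2-SVP to B3LYP-D3(BJ)/6-31G(d)//B3LYP-D3(BJ)/def2-SVP raises the barrier, counted from the reactant at its lowest located minimum, by 2.6 kcal/mol. And for the third comparison, in electronic energy in the gas phase, the change from B3LYP-D3(BJ)/def2-SVP to PBE0-D3(BJ)/def2-TZVP//B3LYP-D3(BJ)/def2-SVP raises the barrier, counted from the reactant at its lowest located minimum, by 3.6 kcal/mol.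

Solvent enters at this point. Going from the gas phase to a conductor-like polarizable continuum model of acetonitrile at B3LYP-D3(BJ)/def2-SVP, in electronic energy, raises the barrier, counted from the reactant at its lowest located minimum, by 1.9 kcal/mol, and going from the gas phase to the SMD (solvation model based on density) continuum model of acetonitrile at B3LYP-D3(BJ)/def2-SVP, in electronic energy, raises the barrier, counted from the reactant at its lowest located minimum, by 1.1 kcal/mol. Going from the gas phase to a conductor-like polarizable continuum model of toluene at B3LYP-D3(BJ)/def2-SVP, in electronic energy, raises the barrier, counted from the reactant at its lowest located minimum, by 1.1 kcal/mol, and going from the gas phase to the SMD (solvation model based on density) continuum model of toluene at B3LYP-D3(BJ)/def2-SVP, in electronic energy, moves the barrier, counted from the reactant at its lowest located minimum, by 0.4 kcal/mol, which counts as about the same.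

Where does the step lead? The path ends with a reaction energy of -13.3 kcal/mol in electronic energy between the minima at the two ends of the path at ωB97M-V/def2-TZVP//B3LYP-D3(BJ)/def2-SVP in the gas phase. The step also has a reaction energy of -15.6 kcal/mol in electronic energy between the minima at the two ends of the path at B3LYP-D3(BJ)/def2-SVP in the gas phase. The separated molecules show a reaction energy of 2.6 kcal/mol in electronic energy between the separate, relaxed molecules of the two sides at ωB97M-V/def2-TZVP//B3LYP-D3(BJ)/def2-SVP in the gas phase. On the energy of the whole step, the blind forecast of -5.0 kcal/mol for the reaction energy in electronic energy between the separate, relaxed molecules of the two sides at ωB97M-V/def2-TZVP//B3LYP-D3(BJ)/def2-SVP in the gas phase lies 7.6 kcal/mol under the calculated value.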